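`FC(F)[C:10]([CH:3]=[C:4]=[O:6])=[O:5].[CH2:8]=[O:1]`

A difluoromethyl group sits on C10, the ketone carbon that bears O5. C10 is joined to C3, which carries one hydrogen, and C3 is joined to the ketene carbon C4 with its oxygen O6. In the partner, C8 carries two hydrogens and O1.

The reaction as drawn is `FC(F)[C:10]([CH:3]=[C:4]=[O:6])=[O:5].[CH2:8]=[O:1]>>FC(F)[C:10]1=[CH:3][C:4](=[O:6])[O:1][CH2:8][O:5]1`.

As drawn, from left to right, this step is a [4+2] cycloaddition of an alpha-oxoketene with a carbonyl compound to a 1,3-dioxin-4-one.

What stands on each side? The left side has two molecules: the ketene `[O:6]=[C:4]=[CH:3][C:10](=[O:5])C(F)F`, with its ketone group on C3, and formaldehyde, `C=O`. The right side has one molecule, `O=C1C=C(C(F)F)OCO1`. This product is a six-membered ring of four carbon atoms and two oxygen atoms.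

Which bonds are new? Two bonds form, O5-C8 and C4-O1, and each of them joins an oxygen atom of one molecule to a carbon atom of the other.

Which bonds are gone? No atom leaves, and the drawing shows no link between two atoms lost entirely. O5-C10 drops to a single bond, and C3-C4 and C8-O1 drop to single bonds as well, while C10-C3 rises to a double bond.

What does each reacting atom carry in the product? C8 stands between O1 and O5 and keeps its two hydrogens. C4 carries O1 and O6, and C10 carries O5 and the difluoromethyl group.

Only the level of the energy changes: the geometries are those of B3LYP-D3(BJ)/def2-SVP; by reaction energy is meant the difference between the separate, relaxed molecules of the two sides; the comparison is of electronic energies in the gas phase. This step's reaction energy is -34.9 kcal/mol at B3LYP-D3(BJ)/def2-SVP and -28.3 kcal/mol at B3LYP-D3(BJ)/def2-TZVP: a shift of +6.6 kcal/mol. For this class (473 counted steps), shifts run from +6.4 kcal/mol to +9.2 kcal/mol in eight cases of ten, with a median of +7.6 kcal/mol; among those counted, this step lies inside that span. Given a further step of the class, the estimate of the reaction energy at B3LYP-D3(BJ)/def2-TZVP is the value at B3LYP-D3(BJ)/def2-SVP plus 7.6 kcal/mol, give or take 1.6 kcal/mol (how far the span above reaches from its median); it is the shift's spread that the margin measures: how near either level comes to the true value is another matter. Applied to this step, the rule turns -34.9 kcal/mol into -27.3 kcal/mol (plus 7.6 kcal/mol); the calculation at B3LYP-D3(BJ)/def2-TZVP has -28.3 kcal/mol; 1.0 kcal/mol apart, inside the margin.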